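The bonds to make and break are read from the reaction as drawn: `C=[C:1](OC)[O:5][CH:3](N)[O:2]C>>N[CH:3]=[O:5].C=[C:1](OC)[O:2]C`. C1-O2 forms. C1-O5 breaks, and C3-O2 breaks. C3-O5 rises to a double bond.

In the reactant, C1 carries the methylene end, a methoxy group and O5. C3 carries a hydrogen, the amino group, O5 and O2, the oxygen of a second methoxy group. O5 bridges C1 and C3. Read across the arrow, the methoxy group on O2 passes from C3 to C1, and O5 stays with C3. The two molecules that part are `NC=O` and `C=[C:1](OC)[O:2]C`, the second with both methoxy groups on C1.

What do the reacting atoms form at the saddle point? C1, O2, C3 and O5 form a ring of four atoms there. That saddle point and the minima on both sides were optimised at B3LYP-D3(BJ)/def2-SVP, and each other level named below is a single point on those geometries.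

Two questions are open. How high is the barrier of this passage? And how far does its number differ from level to level? The level is B3LYP-D3(BJ)/def2-SVP in the gas phase and the energies are given in electronic energy, unless something else is named; a barrier is counted from the minimum at the reactant end of the path.

What does a single point at M06-2X/def2-TZVP do to the barrier? Going from B3LYP-D3(BJ)/def2-SVP to M06-2X/def2-TZVP//B3LYP-D3(BJ)/def2-SVP, in electronic energy in the gas phase, raises the barrier, counted from the minimum at the reactant end of the path, by 6.9 kcal/mol.

And a single point at ωB97M-V/def2-TZVP? Going from B3LYP-D3(BJ)/def2-SVP to ωB97M-V/def2-TZVP//B3LYP-D3(BJ)/def2-SVP, in electronic energy in the gas phase, raises the barrier, counted from the minimum at the reactant end of the path, by 2.8 kcal/mol.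

What, then, are the barriers themselves? On the geometries optimised at B3LYP-D3(BJ)/def2-SVP, the saddle point's and those of the minima on both sides, the barrier in electronic energy above the minimum at the reactant end of the path in the gas phase comes to 56.8 kcal/mol at B3LYP-D3(BJ)/def2-SVP, 63.7 kcal/mol at M06-2X/def2-TZVP and 59.6 kcal/mol at ωB97M-V/def2-TZVP.

Now the two ends of the path: how far apart do they lie in energy? The calculation has a reaction energy in electronic energy between the minima at the two ends of the path at B3LYP-D3(BJ)/def2-SVP in the gas phase that comes to -14.1 kcal/mol. Next comes a reaction energy in electronic energy between the minima at the two ends of the path at M06-2X/def2-TZVP//B3LYP-D3(BJ)/def2-SVP in the gas phase that comes to -11.1 kcal/mol. The third entry is a reaction energy in electronic energy between the minima at the two ends of the path at ωB97M-V/def2-TZVP//B3LYP-D3(BJ)/def2-SVP in the gas phase that comes to -12.3 kcal/mol.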